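In the reaction as drawn, `F[C:2](=[CH2:4])[CH:8]=[O:1].CCO[CH:5]=[CH2:7]>>CCO[C@H:5]1[O:1][CH:8]=[C:2](F)[CH2:4][CH2:7]1`, fluorine sits on C2, directly beside the aldehyde carbon C8, and an ethoxy group sits on C5 of the second molecule. As drawn, from left to right, this step is a hetero-Diels-Alder reaction of a heterodiene with an alkene. The heterodiene is `[CH2:4]=[C:2](F)[CH:8]=[O:1]`, a three-carbon chain in which the methylene carbon C4 is double-bonded to C2 and the oxygen O1 is double-bonded to C8, which also bears one hydrogen. The alkene is `[CH2:7]=[CH:5]OCC`, an ethyl ether of a two-carbon unit: C5 bears one hydrogen and the ether oxygen, and C7 is a methylene end. Two bonds form: C4-C7 joins the two carbon ends, and O1-C5 joins the aldehyde oxygen to the carbon that bears ethoxy. Within the heterodiene, C4-C2 drops to a single bond, C8-O1 drops to a single bond, and C2-C8 rises to a double bond; in the alkene, C7-C5 drops to a single bond. At the transition state the reacting atoms form a ring of six atoms, and the calculation has it endo, with ethoxy as the reference group. In the product `CCO[C@@H:5]1[CH2:7][CH2:4][C:2](F)=[CH:8][O:1]1`, a six-membered ring as drawn, C5 bears two oxygens, the ring oxygen O1 and the ethoxy oxygen, and C4 and C7 are ring methylene carbons. In this class two molecules meet at the saddle point; level, geometries and harmonic frequencies: B3LYP-D3(BJ)/def2-SVP; ideal gases, 298.15 K, 1 atm each; barriers count from the separated molecules. From electronic to Gibbs free energy a barrier adds three changes: zero-point energy, thermal enthalpy, and entropy times minus the temperature. In free energy the barrier of this step reads 26.3 kcal/mol, in electronic energy 11.7 kcal/mol: they differ by the correction, +14.6 kcal/mol. +13.5 kcal/mol is the entropy term by itself: where two molecules moved and turned freely, one unit does so at the saddle point, and the rest has become vibration. 153 steps of the class are counted: their median correction is +14.6 kcal/mol, and four of five run from +13.8 kcal/mol to +15.5 kcal/mol; this step's correction lies inside that range. To estimate a further step of this class, add 14.6 kcal/mol to its electronic barrier and expect to be within 0.9 kcal/mol, as for at least four in five counted steps. 11.7 kcal/mol plus 14.6 kcal/mol makes 26.3 kcal/mol; computed: 26.3 kcal/mol; the gap, 0.0 kcal/mol, lies inside the margin. This step's electronic barrier is better taken from ωB97M-V/def2-TZVP, which on the same geometries gives 19.8 kcal/mol.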